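What could the forecaster see, and what could it not? It saw the structures, the bonds that change, the level, the medium and the question asked. It saw no number of the calculation, so anything it said about energies and distances had to come from the drawings alone. The reaction as drawn is `CC(=O)[N-:9]/[N+:3](C)=[N:5]/C.O=[N+]([O-])[CH:2]=[CH2:1]>>CC(=O)[N:9]1[N:3](C)[N:5](C)[C@@H:2]([N+](=O)[O-])[CH2:1]1`.

The step drawn here, read from left to right, is a 1,3-dipolar cycloaddition of an azimine to an alkene.

Partner A is `C/[N:5]=[N+:3](\C)[N-:9]C(C)=O`, which bears N3, N5 and N9, and partner B is `[CH2:1]=[CH:2][N+](=O)[O-]`, which bears C1 and C2.

What can be read straight off these drawings? In partner A, N9 carries the acetyl group and the formal negative charge. N3 stands between N9 and N5, with a methyl group and the formal positive charge, and N5 bears the other methyl group. In partner B, the nitro group stands on C2, and C1 is the methylene end. Two bonds form, N5-C2 and N9-C1. The product holds a five-membered ring of three nitrogens and two carbons.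

Nothing in the drawings gives a distance or an energy, so the forecaster had to reason its way to them. Which atoms should meet most readily? The forecaster reasoned that N9 would be the most nucleophilic atom of the dipole. It reasoned that C1 would be the most electrophilic atom of the alkene, since the nitro group pulls density from it. The forecaster expected N9-C1 to be the shorter forming bond at the transition state, with N5-C2 still long. It guessed a figure for each of the two. The forecaster thought that a polarizable dipole and a very good acceptor should interact strongly along the path. It guessed a figure for the barrier from that. The forecaster concluded that the transition state would be early, with one bond far from formed and the other partly formed.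

Each of these claims needs its own check, and distances are the plainest place to begin. The transition state in the calculation has exo shape. What separates the two atoms of the bond that closes at the acetyl-bearing nitrogen? The optimised saddle point has N9-C1 at 1.95 Å at the transition state.

The forecast of 2.05 Å for N9-C1 came out 0.10 Å too long, which counts as a hit.

The same question goes to the other forming bond, at the carbon that bears the nitro group. That structure also has N5-C2 at 2.33 Å.

The forecast of 2.55 Å for N5-C2 came out 0.22 Å too long.

A distance at the saddle point means little without the distance it is heading for. The finished ring has N5-C2 at 1.43 Å at the product end of the path and N9-C1 at 1.47 Å.

How high is the climb to the saddle point? An energy needs its terms stated before it can be read, and here the level is ωB97M-V/def2-TZVP//B3LYP-D3(BJ)/def2-SVP in the gas phase, the energies are given in electronic energy and a barrier is counted from the separated molecules, unless something else is named. Keeping the structures of the saddle point and of the minima on both sides as B3LYP-D3(BJ)/def2-SVP gave them, the barrier in electronic energy above the separated molecules in the gas phase is 2.1 kcal/mol at M06-2X/6-311+G(d,p), 3.4 kcal/mol at ωB97X-D/6-311+G(d,p) and 5.1 kcal/mol at ωB97M-V/def2-TZVP. The blind forecast of 10.0 kcal/mol for the barrier in electronic energy above the separated molecules at ωB97M-V/def2-TZVP//B3LYP-D3(BJ)/def2-SVP in the gas phase came out 4.9 kcal/mol too high.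

What lies at the other end of the path? The calculation arrives at a reaction energy of -49.3 kcal/mol between the separate, relaxed molecules of the two sides, in electronic energy at ωB97M-V/def2-TZVP//B3LYP-D3(BJ)/def2-SVP in the gas phase.

Distances still leave a question open: how much bonding do they carry? The bond orders are of Wiberg's kind, in the IAO basis and the charges are IAO charges, at B3LYP-D3(BJ)/def2-SVP. The saddle point has N9-C1 with a bond order of 0.46 at the transition state and N5-C2 with a bond order of 0.25. Among the bonds that the partners bring with them, it has N5-N3 with a bond order of 1.46 and C2-C1 with a bond order of 1.44.

Has charge passed between the molecules by this point? Partner A has given up 0.15 e of charge at the transition state, and partner B has taken up 0.15 e of charge at the transition state. At the atom level, the calculation has -0.35 e on N9 at the reactant end of the path and -0.21 e on N9 at the transition state. Which way do the frontier orbitals open the better path for that charge? The gap from the HOMO of partner B to the LUMO of partner A at B3LYP-D3(BJ)/def2-SVP, 6.1 eV, is larger than the gap from the HOMO of partner A to the LUMO of partner B at B3LYP-D3(BJ)/def2-SVP, 3.7 eV.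

One thing remains to be established: how far has each forming bond come on its way? N9-C1 has covered 46% of the way to its product bond order at the transition state, and N5-C2 has covered 24% of the way to its product bond order. The two forming bonds have made 35% of their change in bond order on average, with a synchronicity of 0.68 at the transition state. Where on the path does that put the saddle point? The blind forecast that the transition state would be early holds: this is an early transition state.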